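I start with what is drawn. The reactant is `CN(C)C(=O)[C@H:9]([O:1][C:6](C)=[O:4])[CH3:2]`. C9 carries three groups beside its hydrogen: the acetate through O1, the dimethylamide carbonyl, and the methyl carbon C2. H2 sits on C2. O4 is the carbonyl oxygen of the acetate, joined to C6.

Now the bookkeeping. H2-C2 breaks. C9-O1 breaks. H2-O4 forms. C2-C9 rises to a double bond. O1-C6 rises to a double bond, and C6-O4 drops to a single bond. The reacting atoms C9, O1, C6, O4, H2 and C2 make a ring of six atoms at the transition state, and the amide carbonyl is s-cis to the forming C2-C9 double bond. Out come `CC(=O)O` and `C=CC(=O)N(C)C`.

How high is the climb? The forecaster reasoned that two strong bonds would have to be largely broken while their replacements are still incomplete. It reasoned that a hydrogen from a primary methyl group would give C9 scant help with developing positive character. Against that, the forecaster argued that the emerging alkene should already feel some conjugation with the amide carbonyl, so the barrier would come down somewhat from that of a plain acetate. For the reaction energy, the forecaster expected a net electronic cost for splitting one molecule into two, and it thought that the conjugated product would offset part of it.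

I need a convention to go on: energies are given in electronic energy at ωB97M-V/def2-TZVP//B3LYP-D3(BJ)/def2-SVP in the gas phase, unless something else is named, and a barrier is counted from the reactant at its lowest located minimum. For this saddle point the calculation finds a 52.1 kcal/mol barrier in electronic energy above the reactant at its lowest located minimum at ωB97M-V/def2-TZVP//B3LYP-D3(BJ)/def2-SVP in the gas phase. On the height of the climb: the blind forecast of 45.0 kcal/mol for the barrier in electronic energy above the reactant at its lowest located minimum at ωB97M-V/def2-TZVP//B3LYP-D3(BJ)/def2-SVP in the gas phase came out 7.1 kcal/mol too low. Across the whole step I get a reaction energy in electronic energy between the separate, relaxed molecules of the two sides at ωB97M-V/def2-TZVP//B3LYP-D3(BJ)/def2-SVP in the gas phase that comes to 19.6 kcal/mol. The blind forecast of 11.0 kcal/mol for the reaction energy in electronic energy between the separate, relaxed molecules of the two sides at ωB97M-V/def2-TZVP//B3LYP-D3(BJ)/def2-SVP in the gas phase came out 8.6 kcal/mol too low.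

That was the bare electronic number. I go through the other kinds one by one. Zero-point energy is the vibrational energy that a molecule keeps even in its lowest vibrational state. Adding it comes next: going from electronic energy to electronic energy with zero-point energy at B3LYP-D3(BJ)/def2-SVP in the gas phase lowers the barrier, counted from the reactant at its lowest located minimum, by 4.2 kcal/mol. That leaves a 47.9 kcal/mol barrier in electronic energy with zero-point energy above the reactant at its lowest located minimum at ωB97M-V/def2-TZVP//B3LYP-D3(BJ)/def2-SVP in the gas phase. Then the thermal terms, which bring a 47.6 kcal/mol barrier in enthalpy above the reactant at its lowest located minimum at ωB97M-V/def2-TZVP//B3LYP-D3(BJ)/def2-SVP in the gas phase. Next stop, free energy: going from electronic energy to free energy (harmonic, 1 atm) at B3LYP-D3(BJ)/def2-SVP in the gas phase lowers the barrier, counted from the reactant at its lowest located minimum, by 4.3 kcal/mol. I commit to a 47.8 kcal/mol barrier in free energy (harmonic, 1 atm) above the reactant at its lowest located minimum at ωB97M-V/def2-TZVP//B3LYP-D3(BJ)/def2-SVP in the gas phase. With the low modes treated differently, the same saddle point has a 48.0 kcal/mol barrier in free energy (low modes after Grimme, 1 atm) above the reactant at its lowest located minimum at ωB97M-V/def2-TZVP//B3LYP-D3(BJ)/def2-SVP in the gas phase. The standard state is the remaining choice, and with the harmonic treatment it brings a 47.8 kcal/mol barrier in free energy (harmonic, 1 M) above the reactant at its lowest located minimum at ωB97M-V/def2-TZVP//B3LYP-D3(BJ)/def2-SVP in the gas phase.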